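`C[C:4]1(C)[CH:6]=[CH:7][C:1](c2ccncc2)=[CH:2][S:5]1`

A: C4 carries two methyl groups and is bonded to S5. C1 carries a pyridyl ring and is doubly bonded to C2, the other neighbour of S5. The step as drawn is `C[C:4]1(C)[CH:6]=[CH:7][C:1](c2ccncc2)=[CH:2][S:5]1>>C[C:4](C)=[CH:6]/[CH:7]=[C:1](/c1ccncc1)[CH:2]=[S:5]`.

B: What kind of step is that?

A: As drawn, from left to right, this step is a six-electron ring opening of a 2H-thiopyran, in which the bond from sulfur to the saturated ring carbon breaks, to an open-chain thiocarbonyl compound with a cis middle double bond.

B: Which bonds does the drawing change?

A: S5-C4 breaks. S5-C2 rises to a double bond. C4-C6 rises to a double bond. C7-C1 rises to a double bond. C6-C7 drops to a single bond. C1-C2 drops to a single bond.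

B: What would one expect from the structures alone, starting with the methyl groups?

A: The forecaster reasoned that the two methyl groups would stabilise positive character on C4 as S5-C4 stretches. It expected them to lower the barrier somewhat.

B: And the open chain against the ring?

A: The forecaster argued that the new carbon-sulfur double bond would be weak. It expected the open chain to lie above the ring. The forecaster concluded that the transition state should be late and should resemble the open chain, with S5-C4 largely broken.

B: One event or several?

A: The forecaster concluded that the path should run in a single stage, with no hidden intermediate.

B: Then let us walk the path. Which bond do we watch?

A: S5-C4 is the bond to watch. By bond order is meant the Wiberg bond order in the IAO basis, by charge the IAO charge. Unless the sentence names something else, read every energy as electronic energy at B3LYP-D3(BJ)/def2-SVP in the gas phase and every barrier as measured from the minimum at the reactant end of the path. Look at S5-C4: the point at 26% of the stretch of the path in which the bonds change has an electronic energy at B3LYP-D3(BJ)/def2-SVP in the gas phase of 14.3 kcal/mol above the minimum at the reactant end of the path, with 2.23 Å for S5-C4 (bond order 0.76).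

B: Where does the transition state lie?

A: 73% of the stretch of the path in which the bonds change lies before the transition state.

B: And what does S5-C4 look like at the next point?

A: The point at 75% of the stretch of the path in which the bonds change has an electronic energy at B3LYP-D3(BJ)/def2-SVP in the gas phase of 23.7 kcal/mol above the minimum at the reactant end of the path, with 2.71 Å for S5-C4 (bond order 0.23). The path goes on beyond the point at 75% of that stretch: the energy there is still 3.7 kcal/mol above the minimum at the product end of the path. The calculation gives a reaction energy of 20.0 kcal/mol between the minima at the two ends of the path, in electronic energy at B3LYP-D3(BJ)/def2-SVP in the gas phase.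

B: How high is the barrier?

A: The climb comes out as a barrier of 31.8 kcal/mol above the minimum at the reactant end of the path, in electronic energy at ωB97M-V/def2-TZVP//B3LYP-D3(BJ)/def2-SVP in the gas phase. The path itself has a barrier of 23.7 kcal/mol above the minimum at the reactant end of the path, in electronic energy at B3LYP-D3(BJ)/def2-SVP in the gas phase. The blind forecast of 31.0 kcal/mol for the barrier in electronic energy above the minimum at the reactant end of the path at B3LYP-D3(BJ)/def2-SVP in the gas phase proved 7.3 kcal/mol too high.

B: What of its position on the path?

A: The blind forecast that the transition state would be late holds: early or late is judged here by the bond order: the breaking bond has come 78% of its way at the transition state (early under 40%, late over 60%), which makes it late; the place on the way, in per cent of the stretch, is a second measure.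

B: And how many stages does the path run in?

A: The blind forecast that the path would run in one stage holds: along the path the bonds change in one stage.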